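The forecaster thought of separated charge on seeing the structures. The step as drawn is `Oc1ccc(C(=O)O[C@H]([C@@]([NH+:3]2CCCC2)(OC)[O-:4])[C@](O)(Cc2cc(c(O)cc2)O)C(=O)O)cc1.c1c[nH:2][c:7](=[O:5])cc1>>O([C@@]([OH:4])([C@H]([C@@](C(=O)O)(Cc1cc(c(cc1)O)O)O)OC(c1ccc(cc1)O)=O)[N:3]1CCCC1)C.c1[c:7]([n:2]ccc1)[OH:5]`. What happens here is a proton relay via 2-pyridone that turns a zwitterionic tetrahedral adduct into the neutral form.

Read like any reaction scheme, the left side has one carbon carrying a methoxy group, the negative oxygen O4 and the positive nitrogen N3, and N3 bears H3. The amine ring of the substrate has five atoms. Further out the substrate carries an ester group, a carboxylic acid group and two phenol rings, and none of those groups bears a labelled atom. The pyridone has H2 on N2 and the carbonyl oxygen O5 on C7. On the right O4 carries the former H2, O5 carries the former H3, and both N2 and N3 have given up their hydrogens. Two bonds form, O4-H2 and H3-O5, and two break, N3-H3 and N2-H2. The ring of the pyridone ends up with a hydroxyl group on C7.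

The forecaster reasoned that O4 should be a very strong base and the ammonium nitrogen N3 a strong acid. It reasoned that the pyridone should suit the job, with an acidic hydrogen on N2 and a basic oxygen at O5. The forecaster expected that removing both charges would make the step strongly downhill, so that the barrier would be small. The forecaster expected H2 to sit mostly on O4 in the transition state because the alkoxide would pull hard. The forecaster expected H3 to stay closer to N3, with a short contact to O5 as that oxygen grew more basic.

Now for the computed side. A neural network potential named OrbMol v2 provided both energies and geometries. For everything below, counting starts at the minimum on the reactant side, in gas-phase electronic energy, unless said otherwise; in that minimum the molecules lie together as a single complex. The balance of the step is a reaction energy that comes to -1.2 kcal/mol from the first minimum to the last, the products lying together as one complex. At this level, and from complex to complex, the step is less downhill than the forecaster expected. A chemist wants to know next how high the step stands. The calculation returns a barrier that comes to 4.9 kcal/mol. The blind guess of 3.0 kcal/mol for the barrier proved 1.9 kcal/mol too low. The path was followed from a single starting conformer.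

Now the saddle point itself, taking the two bonds that break. In the reactants the calculation gives N3-H3 measuring 1.05 Å at the path's start and an N2-H2 distance of 1.05 Å at the path's reactant end. The saddle point has N3-H3 measuring 1.13 Å at the saddle point and an N2-H2 distance of 1.35 Å at the transition state. GFN2-xTB provided the Wiberg bond orders. Read that way, the same structure shows a bond order of 0.63 for N3-H3 at the saddle and a bond order of 0.35 for N2-H2. The carbonyl carbon and oxygen of the pyridone share a bond order of 1.38 for O5-C7.

That leaves O4-H2 and H3-O5, the two bonds that form. The saddle point shows a bond order of 0.51 for O4-H2 and a bond order of 0.25 for H3-O5. At O4 the product has O4-H2 of length 1.00 Å in the path's last minimum, and the saddle point has an O4-H2 separation of 1.15 Å at the saddle point. The guess of 1.15 Å for O4-H2 proved right to the printed digit. At O5 the product has an H3-O5 separation of 1.00 Å at the end of the path, and the saddle point has H3-O5 at 1.42 Å at the transition state. The guess of 1.40 Å for H3-O5 proved 0.02 Å too short. The potential approximates ωB97M-V in def2-TZVPD. One shift fitted to DFT on related steps lowered the energy of the saddle point by three tenths of a kcal/mol.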